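A: Here is the step as drawn: `C1(=O)N2N(C[C@@H]1NC(/C(c1nc(sc1)N)=N\OC)=O)CC(NC(OC)=O)=C2[C@]([NH2+:3]CCC)([O-:8])OC.c1[nH:7][c:2](=[O:9])ccc1>>COC(=O)NC1CN2N(C=1[C@@]([OH:8])([NH:3]CCC)OC)C(=O)[C@@H](NC(/C(c1csc(n1)N)=N\OC)=O)C2.[n:7]1[c:2](cccc1)[OH:9]`. N3 carries the propyl group, H3 and a second hydrogen, and it bears a formal positive charge. The same tetrahedral carbon holds N3, the negatively charged O8, a methoxy group and a ring carbon.

B: And the partner?

A: In the pyridone, N7 carries H7 and sits next to C2, which bears the carbonyl oxygen O9.

B: Which bonds have to change?

A: O8-H7 forms and H3-O9 forms, while N3-H3 breaks and N7-H7 breaks. In kind, the step is a proton relay by way of 2-pyridone which converts a zwitterionic tetrahedral adduct into the neutral form.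

B: What could one say about the height before any number?

A: The forecaster reasoned that the separated charges on nearby atoms of the adduct would be very unfavourable. It reasoned that neutralising them should release a great deal of energy. It expected a low barrier for so strongly downhill a step. The forecaster thought that thermal and zero-point corrections would shrink that barrier further.

B: And the shape of the saddle point?

A: The forecaster reasoned that the alkoxide oxygen O8 would be the stronger driving force. O8 should then pull H7 first, and N7-H7 should be clearly lengthened at the transition state. It expected H3 to lie nearer N3 while growing negative charge on the pyridone drew it in. H3-O9 would then be a short contact and no formed bond.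

B: Now the computed structure.

A: The optimised saddle point has 1.15 Å for O8-H7 and 1.49 Å for H3-O9 and 1.10 Å for N3-H3 and 1.35 Å for N7-H7 at the saddle. The guess of 1.30 Å for N7-H7 proved 0.05 Å too short. Concerning the oxygen side, the forecast of 1.45 Å for H3-O9 proved 0.04 Å too short.

B: What are the reference values for those bonds?

A: For the two bonds that break, the calculation finds N3-H3 at 1.05 Å at the reactant end and N7-H7 at 1.05 Å at the reactant end of the path. For the two that form, it has an O8-H7 separation of 1.00 Å at the end of the path and H3-O9 at 1.01 Å at the product end.

B: What of the bonding around H7 and H3?

A: Here bond orders are of Wiberg's kind, from GFN2-xTB. Around H7, the saddle point shows an O8-H7 bond order of 0.51 at the saddle and an N7-H7 bond order of 0.36. Around H3, the same structure shows an H3-O9 bond order of 0.19 and an N3-H3 bond order of 0.70. The pyridone carbonyl has an O9-C2 bond order of 1.40.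

B: How large is the barrier?

A: The structures and energies are those of the neural network potential OrbMol v2. For the energies, the scale is gas-phase free energy (Grimme's treatment of low modes, 1 atm and 298 K), from the minimum on the reactant side, if nothing else is said; at the reactant end the molecules form a single complex. The computation gives a barrier of 1.7 kcal/mol. The blind guess of 2.0 kcal/mol for the barrier proved 0.3 kcal/mol too high. The path was followed from a single initial conformer.

B: And the products?

A: The step comes with a -0.4 kcal/mol reaction energy, between the minima at either end, the products lying together as one complex. At this level, and between these minima, the step releases less energy than the forecaster expected. The potential was built to copy ωB97M-V/def2-TZVPD. One shift fitted to DFT on similar steps lowered the energy of the saddle point by three tenths of a kcal/mol.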